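`C#[C:1][N:4](C)C[C:3](N)=[O:7]`

In the reactant, N4 bears a methyl group, an ethynyl group attached through C1, and a methylene group joined to C3, the carbonyl carbon of a primary amide, which carries an amino group and a double bond to O7: `C#[C:1][N:4](C)C[C:3](N)=[O:7]>>C#[C:1][O:7][C@:3]1(N)C[N:4]1C`. The class of this step gathers steps that start from one molecule, drawn from two public data sets and recomputed at one level, in each of which, as here, a carbon-nitrogen bond forms, a carbon-oxygen bond forms, a carbon-nitrogen bond breaks and a carbon-oxygen double bond becomes a single bond. Of a structure only the changing bonds, and which of them have an atom in common, decide on membership; 9 non-hydrogen atoms is the largest member's size. The reactant `C#[C:1][N:4](C)C[C:3](N)=[O:7]` is an open chain, in which the methylene carbon alone separates N4 from C3. Four bonds change. N4-C3 forms between the amine nitrogen and the carbonyl carbon. C1-O7 forms between the ethynyl carbon attached to nitrogen and the carbonyl oxygen. N4-C1 breaks, and C3-O7 drops to a single bond. At the saddle point the reacting atoms N4, C3, O7 and C1 form a ring of four atoms. New in the product `C#[C:1][O:7][C@:3]1(N)C[N:4]1C` is a ring of three atoms: C3, N4 and the methylene carbon. N4 there bears the methyl group beside its two ring bonds; C3 is a stereocentre that bears the amino group and O7 beside its two ring bonds; O7 links C3 to the ethynyl group through C1. B3LYP-D3(BJ)/def2-SVP, gas phase, for energies, geometries and harmonic frequencies alike; in this class one molecule passes through the saddle point, and both barriers count from the minimum at the reactant end of the path. At absolute zero the vibrations still hold energy, the zero-point energy; its change up to the saddle point corrects the electronic barrier. With zero-point energy the barrier of this step reads 83.2 kcal/mol, in electronic energy 84.6 kcal/mol: they differ by the correction, -1.4 kcal/mol. 104 steps of the class are counted: their median correction is -1.8 kcal/mol, and four of five run from -3.2 kcal/mol to -0.8 kcal/mol; this step's correction lies inside that range. An estimate for a further step of the class: its electronic barrier with 1.8 kcal/mol taken off, give or take 1.4 kcal/mol; at least four counted steps in five bear that out. Here: 84.6 kcal/mol less 1.8 kcal/mol leaves 82.8 kcal/mol, against 83.2 kcal/mol computed: 0.4 kcal/mol apart, inside the margin.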